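Let us begin at the reactant end of the path, before any bond has started to change. What do you have in front of you? The reactant is `C=C/C=C(\C=C)c1cccnc1`, a pyridine ring that carries a conjugated triene. Now look at the whole step as drawn, with the reacting atoms labelled: `c1cncc(/[C:2](=[CH:4]/[CH:3]=[CH2:5])[CH:9]=[CH2:7])c1>>c1cncc([C:2]2=[CH:9][CH2:7][CH2:5][CH:3]=[CH:4]2)c1`. As drawn, from left to right, this step is a 6 pi electrocyclic ring closure.

Walk along the chain with me, taking the labels in order: C5, C3, C4, C2, C9, C7. In the reactant, C5 and C3 are joined by a double bond, C3 and C4 by a single bond, C4 and C2 by a double bond, C2 and C9 by a single bond, and C9 and C7 by a double bond. Where are the two ends of this chain? They are C5 and C7, and each is a methylene carbon. Which bond forms? C5-C7 forms, and that one new bond closes the chain on itself. Does anything break? Nothing does: each chain atom keeps its neighbours, and no hydrogen moves. The rest of the change lies along the chain. C5-C3 drops to a single bond, C4-C2 drops to a single bond, and C9-C7 drops to a single bond. C3-C4 rises to a double bond, and C2-C9 rises to a double bond. Work that through and you arrive at the product, `[CH:3]1=[CH:4][C:2](c2cccnc2)=[CH:9][CH2:7][CH2:5]1`, a six-membered carbon ring with two conjugated double bonds. C5 and C7 are now neighbours in that ring, both still methylene groups.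

What does this step carry at the reacting atoms? The pyridyl group stands on C2, one of the inner carbons of the chain, and it is joined there through the ring carbon one atom removed from the ring nitrogen. C2 has no hydrogen. C4 and C9, its two neighbours, bear one hydrogen each, and so does C3. C5 and C7, the two carbons that meet, bear two hydrogens each and no other group. Seen from C2, the way to C7 runs through C9 alone, and the way to C5 runs through C4 and C3. How far along its path does this step stand at its saddle point, and where does that place it among its like?

A bond's progress is the share made of its change in Wiberg bond order from end to end of the path; the energies, electronic, in the gas phase, at B3LYP-D3(BJ)/def2-SVP, count from the minimum at the reactant end of the path. The step has a barrier of 19.2 kcal/mol and a reaction energy of -26.0 kcal/mol. At the saddle point C5-C7 measures 2.26 Å (bond order 0.42). The 174 steps of its class, computed alike, have a median of 40% for how far the forming bond has come at the saddle point, and eight of ten lie between 37% and 41%; here it is 41%: this step lies at the upper edge of that span, within a point of its end. Halved at the median of their reaction energies, -22.7 kcal/mol, these steps show a median of 41% at the saddle points of the more downhill half and of 39% in the other half: 2 points apart, the more downhill half the further along, but step by step the tie is weak (a correlation of -0.45 between reaction energy and progress; short of -0.50): in this class the two halves do not part clearly; this step is of the more downhill half. Its class beside two others computed alike, in the order of their median reaction energies; each gives that median and the median of how far the bonds have come at the saddle points: 405 steps of the kind a 1,3-dipolar cycloaddition of a sulfine (a thiocarbonyl oxide) to an alkyne: -57.5 kcal/mol, 30%; this step's own class, 174 steps: -22.7 kcal/mol, 40%; 32 steps of the kind a [2+2] cycloreversion of a cyclobutanone to a ketene and an alkene: +22.7 kcal/mol, 52%. Within 3 points of the median of this step's class: there lie eight of ten or more of its steps, and so much a next step of the class has to allow for. At the more reliable ωB97M-V/def2-TZVP the median reaction energy for the 1,3-dipolar cycloaddition of a sulfine to an alkyne would be about -50 kcal/mol in place of -57.5 kcal/mol.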